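In `O=[N:5][NH:2][CH2:6][NH2:3]` the methylene carbon C6 carries two nitrogens. N3 is a free amino group. N2 bears one hydrogen and the nitroso nitrogen N5, which is doubly bonded to oxygen. N5 and N3 are thus held apart by N2 and C6.

What has to change to reach `[NH:2]=[CH2:6]` and `O=[N:5][NH2:3]`? The nitroso group passes from one nitrogen to the other. The N3-N5 bond forms, C6-N3 breaks and N2-N5 breaks, while C6-N2 rises to a double bond. The hydrogens stay on the atoms that hold them in the starting molecule.

Which atoms take part at the saddle point? N5, N2, C6 and N3 are the reacting atoms, and at the transition state they form a ring of four atoms.

Where do the structures come from? The saddle point and the minima on both sides of it were optimised at B3LYP-D3(BJ)/def2-SVP, and the other levels are single points on those geometries. As a convention for what comes next, energies are given in electronic energy at B3LYP-D3(BJ)/def2-SVP in the gas phase, unless something else is named, and a barrier is counted from the minimum at the reactant end of the path.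

How high is the barrier at each level? For this transfer of the nitroso group, with the saddle point and the minima on both sides kept as optimised at B3LYP-D3(BJ)/def2-SVP, the barrier in electronic energy above the minimum at the reactant end of the path in the gas phase comes to 66.1 kcal/mol at B3LYP-D3(BJ)/def2-SVP, 66.7 kcal/mol at B3LYP/def2-SVP, 74.4 kcal/mol at M06-2X/def2-TZVP and 71.9 kcal/mol at ωB97M-V/def2-TZVP.

What does the step cost from end to end? The geometry's own level has a reaction energy in electronic energy between the minima at the two ends of the path at B3LYP-D3(BJ)/def2-SVP in the gas phase that comes to 18.4 kcal/mol. Leaving the dispersion term out yields a reaction energy in electronic energy between the minima at the two ends of the path at B3LYP/def2-SVP//B3LYP-D3(BJ)/def2-SVP in the gas phase that comes to 17.1 kcal/mol. The third level returns a reaction energy in electronic energy between the minima at the two ends of the path at M06-2X/def2-TZVP//B3LYP-D3(BJ)/def2-SVP in the gas phase that comes to 20.2 kcal/mol. The fourth has a reaction energy in electronic energy between the minima at the two ends of the path at ωB97M-V/def2-TZVP//B3LYP-D3(BJ)/def2-SVP in the gas phase that comes to 18.3 kcal/mol.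

How large is the part of the dispersion term in the barrier? Here, at B3LYP-D3(BJ)/def2-SVP, in electronic energy, the D3(BJ) dispersion term moves the barrier, counted from the minimum at the reactant end of the path, by 0.6 kcal/mol, which counts as about the same.

How does the barrier differ at the two remaining levels? Set against B3LYP-D3(BJ)/def2-SVP, M06-2X/def2-TZVP//B3LYP-D3(BJ)/def2-SVP raises the barrier, counted from the minimum at the reactant end of the path, by 8.3 kcal/mol, both in electronic energy in the gas phase. Set against B3LYP-D3(BJ)/def2-SVP, ωB97M-V/def2-TZVP//B3LYP-D3(BJ)/def2-SVP raises the barrier, counted from the minimum at the reactant end of the path, by 5.8 kcal/mol, both in electronic energy in the gas phase.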